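I start from the drawing: `O=[C:3]=[C:7](F)F.FC(F)(F)[C:2]#[C:5]Br>>O=[C:3]1[C:7](F)(F)[C:5](Br)=[C:2]1C(F)(F)F`. C7 carries two fluorines and is doubly bonded to C3. C3 also carries the oxygen. C5 carries the bromine. C2 carries the trifluoromethyl group. C2 and C5 share a triple bond. Partner A is `O=[C:3]=[C:7](F)F`, which bears C3 and C7, and partner B is `FC(F)(F)[C:2]#[C:5]Br`, which bears C2 and C5. As drawn, from left to right, this step is a [2+2] cycloaddition of a ketene with an alkyne to a cyclobutenone.

Now I read off what has to change. C7-C5 forms. C3-C2 forms. Each new bond joins an atom of partner A to an atom of partner B. The drawn product has a ring of four carbons: C3, C7, C5 and C2. C7-C3 drops to a single bond. C2-C5 is drawn triple on the left and double on the right. C3 ends as the ring's carbonyl carbon. C7 keeps both fluorines, C5 keeps its bromine, and C2 keeps the trifluoromethyl group.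

That leaves me with open questions. Do the two new bonds move at one pace? Where between reactant and product does the saddle point lie? Which partner gives electrons? What does it cost to bend each partner into shape?

I take the distances next. The optimised saddle point has lengths of 2.97 Å for C7-C5 and 2.01 Å for C3-C2 at the transition state. For comparison, the finished ring has a C7-C5 distance of 1.53 Å at the product end of the path and a C3-C2 distance of 1.50 Å.

Distances alone leave me short, and I turn to bond orders. The bond orders are of Wiberg's kind, in the IAO basis and the charges are IAO charges, at B3LYP-D3(BJ)/def2-SVP. At the saddle point I find a bond order of 0.08 for C7-C5 at the transition state and a bond order of 0.31 for C3-C2. C7-C5 stands at 9% of its change in bond order, and C3-C2 stands at 31% of its change in bond order. At the transition state, C7-C5 is less advanced than C3-C2. The bonds already present carry a bond order of 1.47 for C7-C3 at the transition state and a bond order of 2.40 for C2-C5. The two forming bonds have made 20% of their change in bond order on average. I can place the point now: the saddle point is early.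

Which way do the electrons go? Partner B has given up 0.13 e of charge at the transition state, and partner A has taken up 0.13 e of charge at the transition state.

Now I need energies. The level is M06-2X/def2-TZVP//B3LYP-D3(BJ)/def2-SVP in the gas phase, the energies are given in electronic energy and a barrier is counted from the separated molecules, unless something else is named. Which orbital pairing has the narrower gap? The gap from the HOMO of partner A to the LUMO of partner B at B3LYP-D3(BJ)/def2-SVP, 6.1 eV, is larger than the gap from the HOMO of partner B to the LUMO of partner A at B3LYP-D3(BJ)/def2-SVP, 5.4 eV.

Next, the cost of bending. The electronic distortion energy of partner B at B3LYP-D3(BJ)/def2-SVP in the gas phase, 4.4 kcal/mol, is smaller than that of partner A, 11.2 kcal/mol. The 11.2 kcal/mol of electronic energy to distort partner A, the 4.4 kcal/mol of electronic energy to distort partner B and the electronic interaction energy of -9.9 kcal/mol between them add up to the barrier of 5.7 kcal/mol in electronic energy above the separated molecules at B3LYP-D3(BJ)/def2-SVP in the gas phase.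

How high is the climb? The calculation puts it at a barrier of 11.9 kcal/mol in electronic energy above the separated molecules at M06-2X/def2-TZVP//B3LYP-D3(BJ)/def2-SVP in the gas phase.

Where does the step end? It ends with a -73.4 kcal/mol reaction energy in electronic energy between the separate, relaxed molecules of the two sides at M06-2X/def2-TZVP//B3LYP-D3(BJ)/def2-SVP in the gas phase.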